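`C1CC1[C:1]#[N+:5][O-:6].CCOC(=O)[C:9]#[CH:8]`

Two bonds have to be made, C1-C9 and O6-C8, and the drawing marks none as broken. Take nothing on trust; look at the drawing itself: `C1CC1[C:1]#[N+:5][O-:6].CCOC(=O)[C:9]#[CH:8]>>CCOC(=O)[c:9]1[c:1](C2CC2)[n:5][o:6][cH:8]1`.

Start with the left-hand species, `[O-:6][N+:5]#[C:1]C1CC1`. C1 carries a three-membered carbon ring and is drawn triply bonded to N5; N5 holds a formal positive charge, and O6, attached to N5, a formal negative one. Its partner, `[CH:8]#[C:9]C(=O)OCC`, has a triple bond of its own, C9-C8: C9 carries the ethyl ester group and C8 a hydrogen. Now check the right-hand side, `CCOC(=O)[c:9]1[cH:8][o:6][n:5][c:1]1C1CC1`. Walk round its ring from C1 and you meet N5, O6, C8 and C9, then C1 again: five atoms, and no formal charge anywhere. Every atom of that ring comes from the two reactants: C1, N5 and O6 from one, C9 and C8 from the other. The ester group ends up on C9, next to C1 and its three-membered ring, and the hydrogen on C8, next to O6.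

The step drawn here, read from left to right, is a 1,3-dipolar cycloaddition of a nitrile oxide to an alkyne.

A sceptic fixes the terms of any number in advance: unless the sentence names something else, read every energy as electronic energy at B3LYP-D3(BJ)/def2-SVP in the gas phase and every barrier as measured from the complex of the two partners. The bond orders are of Wiberg's kind, in the IAO basis.

Look now at the two gaps to be closed, C1 to C9 and O6 to C8. How wide do those gaps stand close to the top of the profile? 26% into the stretch of the path in which the bonds change, the electronic energy at B3LYP-D3(BJ)/def2-SVP in the gas phase stands at 14.4 kcal/mol above the complex of the two partners; C1-C9 is 2.29 Å long (bond order 0.21), O6-C8 is 2.20 Å long (0.24). Where does the transition state lie? The transition state lies at 27% of the stretch of the path in which the bonds change. How high is the barrier? The climb comes out as a barrier of 14.4 kcal/mol in electronic energy above the complex of the two partners at B3LYP-D3(BJ)/def2-SVP in the gas phase. Beside it stands a barrier of 15.5 kcal/mol in electronic energy above the complex of the two partners at ωB97M-V/def2-TZVP//B3LYP-D3(BJ)/def2-SVP in the gas phase. How much of the change in bond order have C1-C9 and O6-C8 made at that place? The two forming bonds have made 19% of their change in bond order at the transition state, on average: by that measure (under 40% early, over 60% late) it is early; where it lies on the way, in per cent of the stretch, is another measure.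

The path has a single stage.

Follow the same two pairs of atoms, O6 with C8 and C1 with C9, down the far side. Are C1-C9 and O6-C8 bonds in their own right by now? 98% into the stretch of the path in which the bonds change, the electronic energy at B3LYP-D3(BJ)/def2-SVP in the gas phase stands at 62.2 kcal/mol below the complex of the two partners; C1-C9 is 1.49 Å long (bond order 1.14), O6-C8 is 1.42 Å long (1.10). The point at 98% of that stretch is not the path's end: its energy stands 18.1 kcal/mol above the minimum at the product end of the path. The calculation gives a reaction energy of -80.3 kcal/mol in electronic energy between the minima at the two ends of the path at B3LYP-D3(BJ)/def2-SVP in the gas phase.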